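Question: for the step `N#Cc1cccc([C:2]([CH:9]=[CH2:7])=[N+:5]=[N-:6])c1>>N#Cc1cccc([C:2]2=[CH:9][CH2:7][N:6]=[N:5]2)c1`, which bonds change between the labelled atoms, and what does its barrier say for a next step of its class? C2 bears three groups as drawn: a benzene ring, the vinyl group and the diazo nitrogens. The benzene ring carries a cyano group meta to C2. C9 has one hydrogen, and C7, the methylene end of the vinyl group, has two. N5 is the inner nitrogen of the diazo group and bears the formal positive charge; N6 is the outer nitrogen and bears the formal negative charge. The step drawn here, read from left to right, is a 1,5-electrocyclisation of a vinyldiazo compound to a 3H-pyrazole.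

The reactant, `[CH2:7]=[CH:9][C:2](=[N+:5]=[N-:6])c1cccc(C#N)c1`, contains an open chain of five atoms, C7, C9, C2, N5 and N6 in that order, with C7 and N6 at its two ends. The one bond that forms is C7-N6, which joins the methylene end to the outer nitrogen. C7-C9 is drawn as a double bond in the reactant and drops to a single bond. C9-C2 is drawn as a single bond in the reactant and rises to a double bond. C2-N5 is drawn as a double bond in the reactant and drops to a single bond. N5-N6 is drawn as a double bond on both sides. No bond breaks as drawn. The cyano group and the benzene ring are drawn unchanged on both sides. The product, `N#Cc1cccc([C:2]2=[CH:9][CH2:7][N:6]=[N:5]2)c1`, contains a new five-membered ring of C2, C9, C7, N6 and N5. In it C7 is a ring methylene bonded to N6, C9 has its one hydrogen, C2 bears the benzene ring, and the two nitrogens are neutral as drawn.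

Counted from the reactant at its lowest located minimum: electronic energies, gas phase, geometries from B3LYP-D3(BJ)/def2-SVP throughout. This step's barrier is 27.7 kcal/mol at M06-2X/def2-TZVP and 24.7 kcal/mol at ωB97M-V/def2-TZVP: it moves by -3.0 kcal/mol. Of its class 54 steps are computed alike: for them that move has a median of -3.4 kcal/mol, and eight of ten lie between -3.8 kcal/mol and -3.0 kcal/mol: this step lies at the upper edge of that span. The barrier at M06-2X/def2-TZVP with the class's median added came within 0.4 kcal/mol of the barrier at ωB97M-V/def2-TZVP in eight of ten or more of these steps: allow for as much on a next step of the class. On this step itself 27.7 kcal/mol with the median added gives 24.3 kcal/mol, 0.4 kcal/mol from the 24.7 kcal/mol at ωB97M-V/def2-TZVP: within that allowance; with nothing added the two barriers lie 3.0 kcal/mol apart; this step is one of the 54 steps counted.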